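`[N-:5]=[N+:6]=[O:7].C[Si](C)(C)CC[C:3]#[CH:9]`

Start with the ring of five reacting atoms: O7, N6, N5, C9 and C3. You can find each of them in the reaction as drawn: `[N-:5]=[N+:6]=[O:7].C[Si](C)(C)CC[C:3]#[CH:9]>>C[Si](C)(C)CC[c:3]1[o:7][n:6][n:5][cH:9]1`. As drawn, from left to right, this step is a 1,3-dipolar cycloaddition of nitrous oxide to an alkyne.

Where do those atoms come from? N5, N6 and O7 make up the whole of `[N-:5]=[N+:6]=[O:7]`, a chain of three atoms with N6 in the middle, carrying the formal positive charge, and N5 at one end, carrying the formal negative charge. C3 and C9 are the two carbons of the triple bond in `C[Si](C)(C)CC[C:3]#[CH:9]`. What sits on those carbons? C9 carries a hydrogen, and C3 carries a chain of two methylene groups that ends at the trimethylsilyl group.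

Which bonds have to form? Look at the drawn product, `C[Si](C)(C)CC[c:3]1[o:7][n:6][n:5][cH:9]1`, and you see two new ring bonds: O7-C3 forms and N5-C9 forms. That closes the ring, with O7 joined to C3 and N6, and N5 joined to N6 and C9. O7-N6, N6-N5 and C3-C9 stand on both sides of the arrow, each drawn differently on the two sides. The hydrogen stays on C9, and the chain stays on C3.

Now you need two conventions for the numbers. What follows is electronic energy at B3LYP-D3(BJ)/def2-SVP in the gas phase, with each barrier counted from the complex of the two partners, wherever nothing else is named. By bond order is meant the Wiberg bond order in the IAO basis, by charge the IAO charge.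

With those in hand, follow the path from the reactant end. The path has a single stage. Where does the transition state lie? 32% of the stretch of the path in which the bonds change lies before the transition state. Judged by how far the bond changes have come at the transition state, 26% on average (under 40% early, over 60% late), the transition state is early; the per cent of the stretch says where it lies on the way, which is another measure. What do O7-C3 and N5-C9 look like there? At 32% of the stretch of the path in which the bonds change, the electronic energy at B3LYP-D3(BJ)/def2-SVP in the gas phase is 25.9 kcal/mol above the complex of the two partners, with O7-C3 at 2.19 Å (bond order 0.26), N5-C9 at 2.02 Å (0.39). How high is that climb? The calculation gives a barrier of 25.9 kcal/mol in electronic energy above the complex of the two partners at B3LYP-D3(BJ)/def2-SVP in the gas phase. Beside it stands a barrier of 30.4 kcal/mol in electronic energy above the complex of the two partners at ωB97M-V/def2-TZVP//B3LYP-D3(BJ)/def2-SVP in the gas phase.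

Now carry on along the path, with your eye on the same two pairs of atoms, O7 with C3 and N5 with C9. At 74% of the stretch of the path in which the bonds change, the electronic energy at B3LYP-D3(BJ)/def2-SVP in the gas phase is 5.3 kcal/mol below the complex of the two partners, with O7-C3 at 1.77 Å (bond order 0.77), N5-C9 at 1.53 Å (1.02). At 74% of that stretch the path is not yet at its end: the energy there lies 37.6 kcal/mol above the minimum at the product end of the path. The calculation finds a reaction energy of -42.9 kcal/mol in electronic energy between the minima at the two ends of the path at B3LYP-D3(BJ)/def2-SVP in the gas phase.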